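The groups at the reacting atoms can be read off the reaction as drawn, `[H]/[N:7]=[C:1](\N)[CH2:6]/[CH:5]=N/O>>N[C:1]([NH:7]/[CH:5]=N/O)=[CH2:6]`. By its class are meant the steps of two public data sets, computed anew, that share its pattern of bonds formed, broken and changed in order between the same elements. The reactant `[H]/[N:7]=[C:1](\N)[CH2:6]/[CH:5]=N/O` is an open chain with no ring, and a methylene carbon joins its two functional ends. At one end stands an amidine: C1 carries an amino group, a single bond to the methylene carbon C6 and a double bond to the imine nitrogen N7, which bears one hydrogen. At the other end stands an aldoxime: C5 carries one hydrogen and a double bond to the oxime nitrogen, and that nitrogen carries a hydroxyl group. C6 carries two hydrogens and links C1 to C5. The reacting atoms are thus C1, C6, C5 and N7. Beyond them, C1 bears the amino group and C5 the oxime nitrogen with its hydroxyl group.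

In this step one bond forms and one breaks. C5-N7 forms and C6-C5 breaks, so the oxime carbon C5 leaves C6 and becomes attached to N7. C6-C1 rises to a double bond, and C1-N7 drops to a single bond. No hydrogen changes its atom: N7, C6 and C5 keep the hydrogens they carry as drawn. The oxime unit keeps its carbon-nitrogen double bond and its hydroxyl group. At the saddle point the reacting atoms form a ring of four atoms. What is new in the product `[CH2:6]=[C:1](N)[NH:7]/[CH:5]=N/O` is the terminal methylene carbon C6 doubly bonded to C1, and the nitrogen N7 as a bridge between C1 and the oxime carbon C5.

Both barriers are electronic energies in the gas phase, counted from the minimum at the reactant end of the path, on geometries from B3LYP-D3(BJ)/def2-SVP. +0.2 kcal/mol: by so much this step's barrier moves from B3LYP/def2-SVP, 65.0 kcal/mol, to B3LYP-D3(BJ)/def2-SVP, 65.2 kcal/mol. The 282 steps of its class computed alike show -0.1 kcal/mol in the median for that change, eight of ten between -0.8 kcal/mol and +0.5 kcal/mol: this step lies inside that span. Between B3LYP/def2-SVP and B3LYP-D3(BJ)/def2-SVP the class's median move is small, -0.1 kcal/mol: on a next step of this class computed alike it is the allowance that counts: 0.7 kcal/mol around the barrier at B3LYP/def2-SVP with the median added, as in eight of ten or more of these steps. This step's own sum, 64.9 kcal/mol, misses its barrier at B3LYP-D3(BJ)/def2-SVP by 0.3 kcal/mol: within the allowance; with nothing added the two barriers lie 0.2 kcal/mol apart; this step is one of the 282 steps counted.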